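`[BH3-:3][NH3+:5].COC[C@H](C)[CH:8]=[O:2]`

The bonds to be made are H5-O2 and H3-C8, and the bonds to be broken are H5-N5 and B3-H3, in the reaction `[BH3-:3][NH3+:5].COC[C@H](C)[CH:8]=[O:2]>>[BH2:3][NH2:5].COC[C@H](C)[CH2:8][OH:2]`. The step drawn here, read from left to right, is a transfer of two hydrogens from an amine borane to a carbonyl group.

One partner is `[BH3-:3][NH3+:5]`: boron B3 carries three hydrogens, among them H3, and nitrogen N5 carries three, among them H5, with a formal negative charge on B3 and a formal positive charge on N5. The other partner, `COC[C@H](C)[CH:8]=[O:2]`, has its carbonyl group between C8 and O2. C8 carries one hydrogen and is joined to a stereocentre that bears a methyl group and a methoxymethyl group. On the right of the arrow, the former H3 stands on C8 and the former H5 on O2, so the carbonyl carbon carries two hydrogens and the oxygen has become a hydroxy group in `COC[C@H](C)[CH2:8][OH:2]`. C8-O2 drops to a single bond. B3 and N5 stay joined in `[BH2:3][NH2:5]`, where each keeps two hydrogens and neither has a formal charge. Each transferred hydrogen changes partner: H5 passes from nitrogen N5 to oxygen O2, and H3 passes from boron B3 to carbon C8. The bonds H5-N5 and H5-O2 meet at H5, and the bonds B3-H3 and H3-C8 meet at H3. The stereocentre and the methoxy group carry none of the bonds that are made or broken. What the drawing leaves open is the energy along the way between its two sides.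

The level is B3LYP-D3(BJ)/def2-SVP in the gas phase and the energies are given in electronic energy, unless something else is named; a barrier is counted from the complex of the two partners. Bond orders are Wiberg bond orders in the IAO basis. Along the path the bonds change in one stage. For H5 and H3, at 2% of the stretch of the path in which the bonds change the electronic energy at B3LYP-D3(BJ)/def2-SVP in the gas phase is 6.7 kcal/mol above the complex of the two partners, with H5-O2 at 1.69 Å (bond order 0.10), H3-C8 at 2.01 Å (0.07), H5-N5 at 1.04 Å (0.80), B3-H3 at 1.23 Å (0.89).

Where does the transition state lie? The transition state lies at 41% of the stretch of the path in which the bonds change. How high does it stand? The calculation finds an 11.5 kcal/mol barrier in electronic energy above the complex of the two partners at B3LYP-D3(BJ)/def2-SVP in the gas phase. Beside it stands a 14.3 kcal/mol barrier in electronic energy above the complex of the two partners at ωB97M-V/def2-TZVP//B3LYP-D3(BJ)/def2-SVP in the gas phase. How far have the bond changes come there? Judged by how far the bond changes have come at the transition state, 36% on average (under 40% early, over 60% late), the transition state is early; the per cent of the stretch says where it lies on the way, which is another measure. At H3, B3-H3 and H3-C8 are about equally far along at the transition state. At H5, H5-O2 and H5-N5 are about equally far along at the transition state. Set against the bonds at H5, at the transition state, H5-O2 is less advanced than B3-H3, and at the transition state, B3-H3 is further along than H5-N5.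

Past the transition state, attention turns to O2 and C8, the atoms that receive H5 and H3. At these atoms, at 75% of the stretch of the path in which the bonds change the electronic energy at B3LYP-D3(BJ)/def2-SVP in the gas phase is 6.0 kcal/mol below the complex of the two partners, with H5-O2 at 0.98 Å (bond order 0.75), H3-C8 at 1.12 Å (0.83), H5-N5 at 1.69 Å (0.13), B3-H3 at 1.74 Å (0.12). At 75% of that stretch the path is not yet at its end: the energy there lies 8.5 kcal/mol above the minimum at the product end of the path. The step as drawn has a -14.5 kcal/mol reaction energy in electronic energy between the minima at the two ends of the path at B3LYP-D3(BJ)/def2-SVP in the gas phase.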